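`COC(=O)[C:1]1=[C:3](c2ccoc2)[C@H:5]2O[C@@H:9]1[CH:7]=[CH:8]2`

Trust only what is drawn, to begin with. A methyl ester group sits on C1 and a furyl group sits on C3, and these two carbons share a ring double bond. Next to C3 stands C5, next to C1 stands C9, and each of these two ring carbons carries one hydrogen. An oxygen bridges C5 and C9. C5 is also bonded to C8 and C9 to C7, while C7 and C8 share a second ring double bond and carry one hydrogen each. The step as drawn is `COC(=O)[C:1]1=[C:3](c2ccoc2)[C@H:5]2O[C@@H:9]1[CH:7]=[CH:8]2>>COC(=O)[c:1]1[c:3](-c2ccoc2)[cH:5]o[cH:9]1.[CH:8]#[CH:7]`. The step drawn here, read from left to right, is a retro-Diels-Alder loss of an alkyne from a 7-oxanorbornadiene to a furan. Two bonds break, C5-C8 and C9-C7. Neither the ester group nor the furyl group stands on an atom of a breaking bond.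

What could be guessed from this alone? The forecaster reasoned that the cost should lie mainly in stretching two sigma bonds at once, and it guessed a figure for that barrier. The forecaster mistakenly expected the ester group on C1 to take up electron density building at C9, though allylic conjugation would carry that density to C3 and not into the ester. On the same mistaken premise, it reasoned that the furyl group on C3 would be a weaker partner for C5. The forecaster concluded that C9-C7 should lengthen somewhat ahead of C5-C8. The forecaster pictured one concerted stage through a single transition state. The forecaster assumed that sigma bonds of the ordinary kind would put that transition state at an intermediate degree of stretching, and it judged that position central.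

Now to test each of these claims. Energies are given in electronic energy at B3LYP-D3(BJ)/def2-SVP in the gas phase, unless something else is named, and a barrier is counted from the minimum at the reactant end of the path. The charges are IAO charges and the bond orders are of Wiberg's kind, in the IAO basis.

How long are C5-C8 and C9-C7 at the opening point? At 4% of the stretch of the path in which the bonds change the electronic energy at B3LYP-D3(BJ)/def2-SVP in the gas phase is 6.8 kcal/mol above the minimum at the reactant end of the path, with C5-C8 at 1.70 Å (bond order 0.89), C9-C7 at 1.64 Å (0.91).

How high is the top of the path? The climb comes out as a barrier of 39.4 kcal/mol in electronic energy above the minimum at the reactant end of the path at B3LYP-D3(BJ)/def2-SVP in the gas phase. Beside it stands a barrier of 43.5 kcal/mol in electronic energy above the minimum at the reactant end of the path at ωB97M-V/def2-TZVP//B3LYP-D3(BJ)/def2-SVP in the gas phase. On height, the blind forecast of 37.0 kcal/mol for the barrier in electronic energy above the minimum at the reactant end of the path at B3LYP-D3(BJ)/def2-SVP in the gas phase was 2.4 kcal/mol too low.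

Where on the path does that top stand? The transition state lies at 53% of the stretch of the path in which the bonds change. The blind forecast that the transition state would be central does not hold: judged by how far the bond changes have come, the transition state is late.

How do C5-C8 and C9-C7 stand to each other along the path? C5-C8 reaches half of its change at 44% of the stretch of the path in which the bonds change, and C9-C7 reaches half of its change at 47% of that stretch. And at the transition state itself? C5-C8 and C9-C7 are about equally far along at the transition state. As to sequence, the blind forecast that C9-C7 would change before C5-C8 along the path stays open: the calculation does not settle it. The forecast that the path would run in one stage holds: along the path the bonds change in one stage.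

And at the close of the stretch, how long are C5-C8 and C9-C7? At 99% of the stretch of the path in which the bonds change the electronic energy at B3LYP-D3(BJ)/def2-SVP in the gas phase is 24.6 kcal/mol above the minimum at the reactant end of the path, with C5-C8 at 2.65 Å (bond order 0.05), C9-C7 at 2.61 Å (0.05). The point at 99% of that stretch is not the path's end: its energy stands 9.5 kcal/mol above the minimum at the product end of the path. The step carries a reaction energy of 15.1 kcal/mol in electronic energy between the minima at the two ends of the path at B3LYP-D3(BJ)/def2-SVP in the gas phase.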